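`C=CC[N+:3](=[CH2:1])[O-:5].C[C:4]#[C:7]C(F)(F)F`

The ring where the bonds change has five atoms: C1, N3, O5, C4 and C7. `C=CC[N+:3](=[CH2:1])[O-:5]` brings C1, N3 and O5. The other partner brings C4 and C7, joined by a triple bond. Two bonds form: C1-C7 and O5-C4. C1-N3 drops to a single bond. In the drawn product C7 and C4 share a double bond, and the ring runs N3, C1, C7, C4, O5 and back to N3.

Good. I have the frame. Now the one change. Two reactions, one difference, and it stands on C7. In one member the group there is trifluoromethyl, in `C[C:4]#[C:7]C(F)(F)F`. In the other it is methoxy, in `C[C:4]#[C:7]OC`. The methyl group on C4 stays. The allyl chain on N3 stays. C7 is an atom that takes a new bond, so the change sits directly on a reacting atom. C4, its partner in the triple bond, is the next atom along.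

Three questions now. How high is each barrier? How long is C1-C7, the bond at the changed atom, in each member? What happens at O5-C4, one atom further from the group?

I fix the terms: barriers are counted from the complex of the two partners; unless something else is named they are given in electronic energy, in the gas phase, at ωB97M-V/def2-TZVP//B3LYP-D3(BJ)/def2-SVP. Now the barrier itself. Going from the trifluoromethyl member to the methoxy member raises the barrier in electronic energy above the complex of the two partners at ωB97M-V/def2-TZVP//B3LYP-D3(BJ)/def2-SVP in the gas phase by 4.5 kcal/mol, from 13.7 kcal/mol to 18.2 kcal/mol.

On to the two transition states. Again I fix the terms: bond orders are Wiberg bond orders in the IAO basis and charges are IAO charges, at B3LYP-D3(BJ)/def2-SVP. The transition state is early in both members. I take the bonds one at a time, starting at the changed atom. C1-C7 at the transition state of the methoxy member, 2.14 Å, is shorter than that bond at the transition state of the trifluoromethyl member, 2.18 Å. Next is O5-C4. O5-C4 at the transition state of the methoxy member, 2.30 Å, is longer than that bond at the transition state of the trifluoromethyl member, 2.15 Å.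

That covers the new bonds. Charges now. C7 carries the group, and I look there. The charge on C7 at the transition state of the methoxy member, 0.07 e, is more positive than that at the transition state of the trifluoromethyl member, -0.18 e. The atoms from the other partner come next, C1 and O5. The two members are about the same in the charge on C1 and the charge on O5, all at the transition state.

Where does each step end? Both products hold the five-membered ring. The reaction energy in electronic energy between the minima at the two ends of the path at ωB97M-V/def2-TZVP//B3LYP-D3(BJ)/def2-SVP in the gas phase for the methoxy member, -49.6 kcal/mol, is higher than that for the trifluoromethyl member, -51.6 kcal/mol.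

One reacting atom remains: C4, beside the changed atom. The charge on C4 at the transition state of the methoxy member, -0.09 e, is more negative than that at the transition state of the trifluoromethyl member, 0.08 e. Does the barrier go along with the charge on C4 in this pair? In this pair the lower barrier in electronic energy above the complex of the two partners at ωB97M-V/def2-TZVP//B3LYP-D3(BJ)/def2-SVP in the gas phase goes with the more positive charge on C4 at the transition state.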